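`CC(=O)[N-:2]/[N+:8](C)=[N:6]/C(F)(F)F.N#CC[C:9]#[CH:4]>>CC(=O)[N:2]1[N:8](C)[N:6](C(F)(F)F)[CH:4]=[C:9]1CC#N`

`CC(=O)[N-:2]/[N+:8](C)=[N:6]/C(F)(F)F.C[C:9]#[CH:4]>>CC(=O)[N:2]1[N:8](C)[N:6](C(F)(F)F)[CH:4]=[C:9]1C`

Read from left to right, both reactions drawn here are of one class: each is a 1,3-dipolar cycloaddition of an azimine to an alkyne.

The single change between the two structures is the group on C9 of the alkyne: the cyanomethyl member carries a cyanomethyl group there, a methylene unit that bears a cyano group, and the methyl member carries a methyl group. The alkyne in each member is terminal: C9 and C4 share a triple bond, C4 bears a hydrogen, and C9 bears the varied group. The other reactant is the same azimine in both members, a chain of three nitrogen atoms. N2 at one end carries the acetyl group and the formal negative charge; N8 in the middle carries a methyl group of its own and the formal positive charge; N6 at the other end carries a trifluoromethyl group and is double-bonded to N8. Two bonds form in each reaction: N6-C4 closes at one end of the chain and N2-C9 at the other. N6-N8 drops to a single bond, and C4-C9 goes from a triple to a double bond. The varied group stands directly on C9, an atom of the new bond N2-C9, and one atom away from C4. Each product is a neutral five-membered ring of N2, N8, N6, C4 and C9, which keeps every substituent on its atom.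

A gap is called only where it is larger than 1.0 kcal/mol; the energies at both levels rest on the geometries optimised at B3LYP-D3(BJ)/def2-SVP; a barrier means, for both members, the height above the separated molecules; the barriers are given in electronic energy, in the gas phase. For the cyanomethyl member the barrier at B3LYP-D3(BJ)/def2-SVP is 3.5 kcal/mol, for the methyl member it is 7.3 kcal/mol: the cyanomethyl member has the lower barrier, by 3.8 kcal/mol. At ωB97M-V/def2-TZVP the calculation gives 10.1 kcal/mol for the cyanomethyl member and 13.9 kcal/mol for the methyl member, a gap of 3.8 kcal/mol with the cyanomethyl member as the lower. The cyanomethyl member's barrier moves by +6.6 kcal/mol from B3LYP-D3(BJ)/def2-SVP to ωB97M-V/def2-TZVP, the methyl member's by +6.6 kcal/mol; the gap, the methyl member's barrier less the cyanomethyl member's, stays at +3.8 kcal/mol: unchanged to the tenth. Over 354 counted pairs, made of 297 reactions of this class, a single barrier moves by a median of 6.0 kcal/mol, the gap of a pair by a median of 0.5 kcal/mol, signs left aside; eight of ten gaps stay within 1.6 kcal/mol; of the 213 pairs with a called gap at B3LYP-D3(BJ)/def2-SVP the order is the same at ωB97M-V/def2-TZVP for 187, the other way round for 1 and too close to call for 25; this pair is one of those counted. Should a further pair of this class come up, what the gap is at B3LYP-D3(BJ)/def2-SVP serves as the estimate at ωB97M-V/def2-TZVP, and eight of ten stay within 1.6 kcal/mol of that; the barriers themselves move at least twice as far: 6.0 kcal/mol in the median against 0.5 kcal/mol; none of these numbers says how accurate either level is. Here the gap moves by 0.0 kcal/mol, which is within the allowance of 1.6 kcal/mol; the cyanomethyl member has the lower barrier at B3LYP-D3(BJ)/def2-SVP and at ωB97M-V/def2-TZVP alike: the order holds.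

How often such an estimate holds was counted on some computed cases of the class; for further cases it may hold less often.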